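`N[C:3](N)=[N:4]O[C:6](=O)[OH:2]`

A: Start with the ring of atoms in which the bonds change: C3, N4, C6 and O2. In `N[C:3](N)=[N:4]O[C:6](=O)[OH:2]` the hydroxyl oxygen O2 sits on the carbonyl carbon C6, and N4 is doubly bonded to C3, the carbon that bears the two amino groups.

B: And the product?

A: `N[C:3](N)([N:4]1O[C:6]1=O)[OH:2]`. The hydroxyl group has moved to the other carbon. C6-O2 breaks, C3-O2 forms, C6-N4 forms, and C3-N4 drops to a single bond.

B: So at the saddle point the reacting atoms form a ring of four atoms. The product as drawn also holds a three-membered ring of nitrogen, oxygen and carbonyl carbon. Where was the geometry found?

A: At B3LYP-D3(BJ)/def2-SVP, for the saddle point and the minima on both sides. Every other level is a single point on those structures. As for the convention, what follows is electronic energy at B3LYP-D3(BJ)/def2-SVP in the gas phase wherever nothing else is named, with each barrier counted from the minimum at the reactant end of the path.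

B: Then my questions. How high is the barrier for this hydroxyl shift? By how much does the number differ when another level is put on the same structures? Give me the shifts before the barriers.

A: Begin by taking the dispersion term away: going from B3LYP-D3(BJ)/def2-SVP to B3LYP/def2-SVP//B3LYP-D3(BJ)/def2-SVP, in electronic energy in the gas phase, raises the barrier, counted from the minimum at the reactant end of the path, by 1.5 kcal/mol.

B: Next, the two levels with the triple-zeta basis set.

A: For one of them, going from B3LYP-D3(BJ)/def2-SVP to M06-2X/def2-TZVP//B3LYP-D3(BJ)/def2-SVP, in electronic energy in the gas phase, raises the barrier, counted from the minimum at the reactant end of the path, by 2.3 kcal/mol. For the other, going from B3LYP-D3(BJ)/def2-SVP to ωB97M-V/def2-TZVP//B3LYP-D3(BJ)/def2-SVP, in electronic energy in the gas phase, moves the barrier, counted from the minimum at the reactant end of the path, by 0.8 kcal/mol, which counts as about the same.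

B: Now the barriers themselves, in that order of levels.

A: In the calculation, the barrier in electronic energy above the minimum at the reactant end of the path in the gas phase, always with the saddle point and the minima on both sides as optimised at B3LYP-D3(BJ)/def2-SVP, comes to 69.4 kcal/mol at B3LYP-D3(BJ)/def2-SVP, 70.9 kcal/mol at B3LYP/def2-SVP, 71.7 kcal/mol at M06-2X/def2-TZVP and 68.5 kcal/mol at ωB97M-V/def2-TZVP.

B: And what does the product end cost, at the geometry's own level?

A: The computed path ends with a reaction energy of 40.4 kcal/mol in electronic energy between the minima at the two ends of the path at B3LYP-D3(BJ)/def2-SVP in the gas phase.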